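`CC/[CH:6]=[N+:3](/C)[O-:2].CC/[CH:9]=[CH:8]/C`

Right, let us stand at the board and take our time with this one. We begin with the ring of five atoms in which the bonds change: O2, N3 and C6 come from one partner, C8 and C9 from the other. Here is the step as drawn: `CC/[CH:6]=[N+:3](/C)[O-:2].CC/[CH:9]=[CH:8]/C>>CC[C@@H:6]1[N:3](C)[O:2][C@@H:8](C)[C@@H:9]1CC`. As drawn, from left to right, this step is a 1,3-dipolar cycloaddition of a nitrone to an alkene.

On the left, C6 carries an ethyl group and a hydrogen and is doubly bonded to N3. N3 carries a methyl group and O2, with the formal positive charge on N3 and the formal negative charge on O2. In the alkene, C9 carries an ethyl group, C8 carries a methyl group, and the two carbons are doubly bonded.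

Now we walk round the ring on the right: C6 to N3, N3 to O2, O2 to C8, C8 to C9, and C9 back to C6. The ethyl groups stay on C6 and C9, the methyl groups on N3 and C8. Two bonds form, C6-C9 and O2-C8. C6-N3 drops to a single bond, and C9-C8 drops to a single bond. The transition state we follow has the endo shape, with the methyl group on C8 as the reference group.

We need two conventions on the board. For the energies, here the level is B3LYP-D3(BJ)/def2-SVP in the gas phase, energies are told in electronic energy and a barrier is measured from the complex of the two partners, save where something else is named. For the bonds, the charges are IAO charges and the bond orders are of Wiberg's kind, in the IAO basis. The path runs in one stage.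

Our eyes go to C6 and C9, and to O2 and C8. Where does the transition state lie? The transition state is reached at 49% of the stretch of the path in which the bonds change. We put our finger on C6-C9 and O2-C8 at that spot: 49% into the stretch of the path in which the bonds change, the electronic energy at B3LYP-D3(BJ)/def2-SVP in the gas phase stands at 20.2 kcal/mol above the complex of the two partners; C6-C9 is 2.21 Å long (bond order 0.39), O2-C8 is 2.14 Å long (0.34).

How high is this saddle point? The calculation gives a barrier of 20.2 kcal/mol at B3LYP-D3(BJ)/def2-SVP in the gas phase, in electronic energy, above the complex of the two partners. Beside it stands a barrier of 24.2 kcal/mol at ωB97M-V/def2-TZVP//B3LYP-D3(BJ)/def2-SVP in the gas phase, in electronic energy, above the complex of the two partners.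

How far have the two forming bonds come at the saddle point? Early or late is judged here by the bond orders: on average the two forming bonds have come 38% of their way at the transition state (early under 40%, late over 60%), which makes it early; the place on the way, in per cent of the stretch, is a second measure.

Then we return to C6-C9 and O2-C8: 96% into the stretch of the path in which the bonds change, the electronic energy at B3LYP-D3(BJ)/def2-SVP in the gas phase stands at 9.0 kcal/mol below the complex of the two partners; C6-C9 is 1.66 Å long (bond order 0.91), O2-C8 is 1.60 Å long (0.84). The path goes on beyond the point at 96% of that stretch: the energy there is still 11.7 kcal/mol above the minimum at the product end of the path. The step as drawn has a reaction energy of -20.7 kcal/mol at B3LYP-D3(BJ)/def2-SVP in the gas phase, in electronic energy, between the minima at the two ends of the path.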